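When you quote the barrier of this step, which number do you actually mean?

Begin with the groups on the reacting atoms in `CC(C)O/[C:6](=[C:5](\C)[O:4][C:2](C)=O)[C:8](C(F)(F)F)=[O:9]>>CC(C)O/[C:6]([C:5](C)=[O:4])=[C:8](\C(F)(F)F)[O:9][C:2](C)=O`. On the left, O4 links C5, which carries a methyl group, to the acetyl carbon C2. C6 carries the isopropoxy group, and C8 carries the trifluoromethyl group and O9. As drawn, O9-C2 forms and O4-C2 breaks. In the same step C5-O4 rises to a double bond, C8-C6 rises to a double bond, C6-C5 drops to a single bond and O9-C8 drops to a single bond.

The step drawn here, read from left to right, is a 1,5-shift of an acyl group between the two oxygens of an enol ester of a 1,3-dicarbonyl compound.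

The forecaster reasoned that O9 should be a poor nucleophile because the trifluoromethyl group would pull electron density away from it. The forecaster mistakenly thought that the isopropoxy group would push some density back toward O9 and only partly make up for that; in the reactant its lone pair feeds C5, not O9. The forecaster concluded that a step with no solvent or catalyst to assist should cost a lot of energy. For the two sides of the reaction, the forecaster mistakenly argued that the reactant should enjoy a strong conjugation from the isopropoxy group into the trifluoroacetyl group, though both groups sit on C6 and are only cross-conjugated. The forecaster judged that relief of a destabilised trifluoromethyl ketone should weigh slightly more, and that the step should run mildly downhill.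

Now we need a convention: the level is ωB97M-V/def2-TZVP//B3LYP-D3(BJ)/def2-SVP in the gas phase and the energies are given in electronic energy, unless something else is named; a barrier is counted from the reactant at its lowest located minimum. On that convention the calculation gives a barrier of 17.4 kcal/mol in electronic energy above the reactant at its lowest located minimum at ωB97M-V/def2-TZVP//B3LYP-D3(BJ)/def2-SVP in the gas phase. The blind forecast of 30.0 kcal/mol for the barrier in electronic energy above the reactant at its lowest located minimum at ωB97M-V/def2-TZVP//B3LYP-D3(BJ)/def2-SVP in the gas phase came out 12.6 kcal/mol too high.

That is one number for one saddle point, and the other kinds of energy each have their own. Next comes a barrier of 16.7 kcal/mol in electronic energy with zero-point energy above the reactant at its lowest located minimum at ωB97M-V/def2-TZVP//B3LYP-D3(BJ)/def2-SVP in the gas phase. Enthalpy brings a barrier of 16.2 kcal/mol in enthalpy above the reactant at its lowest located minimum at ωB97M-V/def2-TZVP//B3LYP-D3(BJ)/def2-SVP in the gas phase. Going from electronic energy to enthalpy at B3LYP-D3(BJ)/def2-SVP in the gas phase lowers the barrier, counted from the reactant at its lowest located minimum, by 1.2 kcal/mol. The harmonic treatment of free energy arrives at a barrier of 17.5 kcal/mol in free energy (harmonic, 1 atm) above the reactant at its lowest located minimum at ωB97M-V/def2-TZVP//B3LYP-D3(BJ)/def2-SVP in the gas phase.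

The treatment of low modes after Grimme gives each vibration an entropy between that of a harmonic oscillator and that of a free rotor, closer to the rotor the softer the vibration, while zero-point energy and enthalpy stay harmonic. With that treatment we have a barrier of 17.3 kcal/mol in free energy (low modes after Grimme, 1 atm) above the reactant at its lowest located minimum at ωB97M-V/def2-TZVP//B3LYP-D3(BJ)/def2-SVP in the gas phase. On the molar standard state, the harmonic count comes to a barrier of 17.5 kcal/mol in free energy (harmonic, 1 M) above the reactant at its lowest located minimum at ωB97M-V/def2-TZVP//B3LYP-D3(BJ)/def2-SVP in the gas phase. The low-mode count on that state comes to a barrier of 17.3 kcal/mol in free energy (low modes after Grimme, 1 M) above the reactant at its lowest located minimum at ωB97M-V/def2-TZVP//B3LYP-D3(BJ)/def2-SVP in the gas phase.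

Where does the count start? The minimum at the reactant end of the path is a starting point of its own, and from there the calculation has a barrier of 17.3 kcal/mol in electronic energy above the minimum at the reactant end of the path at ωB97M-V/def2-TZVP//B3LYP-D3(BJ)/def2-SVP in the gas phase.

Now, where does the step lead? The path ends with a reaction energy of -0.2 kcal/mol in electronic energy between the minima at the two ends of the path at ωB97M-V/def2-TZVP//B3LYP-D3(BJ)/def2-SVP in the gas phase. Its ends also carry a reaction energy of 0.8 kcal/mol in electronic energy between the minima at the two ends of the path at B3LYP-D3(BJ)/def2-SVP in the gas phase. The two sides show a reaction energy of -0.1 kcal/mol in electronic energy between the separate, relaxed molecules of the two sides at ωB97M-V/def2-TZVP//B3LYP-D3(BJ)/def2-SVP in the gas phase. The blind forecast of -2.0 kcal/mol for the reaction energy in electronic energy between the separate, relaxed molecules of the two sides at ωB97M-V/def2-TZVP//B3LYP-D3(BJ)/def2-SVP in the gas phase came out 1.9 kcal/mol too low, which counts as a hit.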